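The drawing `C[S:1][O:9][C:8]1([C:2]#[C:4]C#N)CCC1>>C[S@:1](=[O:9])[C:4](C#N)=[C:2]=[C:8]1CCC1` names the bonds at stake: C4-S1 forms and C8-O9 breaks. S1 carries a methyl group and starts out on O9, and O9 sits on C8, a carbon of a four-membered ring. C8 also bears the alkyne, with C2 triple-bonded to C4, and C4 carries the cyano group. In the product S1 sits on C4, O9 is a doubly bonded oxygen on S1, and C4, C2 and C8 form a run of two double bonds. So C2-C8 and O9-S1 each gain double-bond character, while C4-C2 goes from a triple to a double bond. As drawn, from left to right, this step is a [2,3]-sigmatropic rearrangement of a propargylic sulfenate to an allenyl sulfoxide.

What has to be known now? How high does the saddle point stand, and which quantity earns the name of barrier? Does that number stay put when the kind of energy changes, and from what point is it counted? Where does the step end?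

Any answer needs a convention, and it is this: unless the sentence names something else, read every energy as electronic energy at ωB97M-V/def2-TZVP on geometries from B3LYP-D3(BJ)/def2-SVP in the gas phase and every barrier as measured from the reactant at its lowest located minimum. The bare electronic energy comes first, and the calculation gives a 22.7 kcal/mol barrier at ωB97M-V/def2-TZVP//B3LYP-D3(BJ)/def2-SVP in the gas phase, in electronic energy, above the reactant at its lowest located minimum.

A sceptic next asks what the vibrations contribute. Zero-point energy is the vibrational energy that a molecule keeps even in its lowest vibrational state. Including it, the step has a 21.2 kcal/mol barrier at ωB97M-V/def2-TZVP//B3LYP-D3(BJ)/def2-SVP in the gas phase, in electronic energy with zero-point energy, above the reactant at its lowest located minimum. The barrier, counted from the reactant at its lowest located minimum, falls by 1.5 kcal/mol when electronic energy with zero-point energy takes the place of electronic energy at B3LYP-D3(BJ)/def2-SVP in the gas phase.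

Does enthalpy tell a different tale? The step then shows a 21.1 kcal/mol barrier at ωB97M-V/def2-TZVP//B3LYP-D3(BJ)/def2-SVP in the gas phase, in enthalpy, above the reactant at its lowest located minimum. The barrier, counted from the reactant at its lowest located minimum, falls by 1.6 kcal/mol when enthalpy takes the place of electronic energy at B3LYP-D3(BJ)/def2-SVP in the gas phase.

Free energy is the next thing to test. The calculation reports a 21.7 kcal/mol barrier at ωB97M-V/def2-TZVP//B3LYP-D3(BJ)/def2-SVP in the gas phase, in free energy (harmonic, 1 atm), above the reactant at its lowest located minimum. The barrier, counted from the reactant at its lowest located minimum, moves by 1.0 kcal/mol when free energy (harmonic, 1 atm) takes the place of electronic energy at B3LYP-D3(BJ)/def2-SVP in the gas phase: the two values count as about the same.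

How much rests on the low modes? Their treatment brings a 21.5 kcal/mol barrier at ωB97M-V/def2-TZVP//B3LYP-D3(BJ)/def2-SVP in the gas phase, in free energy (low modes after Grimme, 1 atm), above the reactant at its lowest located minimum. The barrier, counted from the reactant at its lowest located minimum, falls by 1.2 kcal/mol when free energy (low modes after Grimme, 1 atm) takes the place of electronic energy at B3LYP-D3(BJ)/def2-SVP in the gas phase.

One choice remains, the standard state. Changing it yields a 21.7 kcal/mol barrier at ωB97M-V/def2-TZVP//B3LYP-D3(BJ)/def2-SVP in the gas phase, in free energy (harmonic, 1 M), above the reactant at its lowest located minimum and a 21.5 kcal/mol barrier at ωB97M-V/def2-TZVP//B3LYP-D3(BJ)/def2-SVP in the gas phase, in free energy (low modes after Grimme, 1 M), above the reactant at its lowest located minimum.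

One molecule rearranges here, so the remaining question concerns the zero alone. The minimum at the reactant end of the path is a starting point of its own, and from it the count comes to a 22.7 kcal/mol barrier at ωB97M-V/def2-TZVP//B3LYP-D3(BJ)/def2-SVP in the gas phase, in electronic energy, above the minimum at the reactant end of the path.

Where does the step lead? The step has a reaction energy of 1.2 kcal/mol at ωB97M-V/def2-TZVP//B3LYP-D3(BJ)/def2-SVP in the gas phase, in electronic energy, between the minima at the two ends of the path. The step shows a reaction energy of 10.8 kcal/mol at B3LYP-D3(BJ)/def2-SVP in the gas phase, in electronic energy, between the minima at the two ends of the path. By experiment this kind of rearrangement runs downhill, even where a calculation makes it uphill: in solution, propargylic sulfenates as a rule turn wholly into the allenyl sulfoxides.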